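`CO[c:2]1o[cH:5][cH:9][cH:6]1.c1cncc(C[CH:8]=[O:7])c1`

A methoxy group sits on C2 of the furan ring, and the ring oxygen links C2 to C5. In the other partner C8 is an aldehyde carbon, double-bonded to O7, and it carries a methylene group joined to a pyridine ring. The reaction as drawn is `CO[c:2]1o[cH:5][cH:9][cH:6]1.c1cncc(C[CH:8]=[O:7])c1>>CO[C@:2]12O[C@H:5]([CH:9]=[CH:6]1)[O:7][C@H:8]2Cc1cccnc1`.

As drawn, from left to right, this step is a hetero-Diels-Alder reaction of a diene with a heterodienophile.

Two bonds form, C2-C8 and C5-O7. C8-O7 drops to a single bond, C2-C6 and C9-C5 drop to single bonds, and C6-C9 rises to a double bond. In the exo transition state the reacting atoms form a ring of six atoms.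

The forecaster reasoned that aldehyde carbonyls were weak partners for furans. It expected the strength of the carbonyl pi bond and the loss of the furan's delocalization to push the barrier up. It also expected the methoxy group and the polar match of the partners to bring the barrier down. For the reaction energy, the forecaster reasoned that two new single bonds in a bicyclic frame would pay for the lost carbonyl pi bond and delocalization. It expected the new center at C2 with its two oxygens to help, and it expected the step to run downhill in electronic energy.

For the energies that answer this, energies are given in electronic energy at ωB97M-V/def2-TZVP//B3LYP-D3(BJ)/def2-SVP in the gas phase and a barrier is counted from the separated molecules, unless something else is named. The climb to the saddle point comes out as a 22.9 kcal/mol barrier at ωB97M-V/def2-TZVP//B3LYP-D3(BJ)/def2-SVP in the gas phase, in electronic energy, above the separated molecules. The blind forecast of 23.0 kcal/mol for the barrier in electronic energy above the separated molecules at ωB97M-V/def2-TZVP//B3LYP-D3(BJ)/def2-SVP in the gas phase lies 0.1 kcal/mol over the calculated value and counts as a hit.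

The same saddle point carries other numbers in other kinds of energy. Zero-point energy gives a 24.5 kcal/mol barrier at ωB97M-V/def2-TZVP//B3LYP-D3(BJ)/def2-SVP in the gas phase, in electronic energy with zero-point energy, above the separated molecules. The enthalpy of activation is the heat that must go in at constant pressure to carry the reactants to the saddle point, with their vibrations and thermal motion counted. For this quantity the calculation has a 23.7 kcal/mol barrier at ωB97M-V/def2-TZVP//B3LYP-D3(BJ)/def2-SVP in the gas phase, in enthalpy, above the separated molecules. Free energy comes next, with a 38.4 kcal/mol barrier at ωB97M-V/def2-TZVP//B3LYP-D3(BJ)/def2-SVP in the gas phase, in free energy (harmonic, 1 atm), above the separated molecules. A different treatment of the low modes gives a 39.0 kcal/mol barrier at ωB97M-V/def2-TZVP//B3LYP-D3(BJ)/def2-SVP in the gas phase, in free energy (low modes after Grimme, 1 atm), above the separated molecules. A change of standard state then gives a 37.1 kcal/mol barrier at ωB97M-V/def2-TZVP//B3LYP-D3(BJ)/def2-SVP in the gas phase, in free energy (low modes after Grimme, 1 M), above the separated molecules, and the harmonic treatment under that same state gives a 36.5 kcal/mol barrier at ωB97M-V/def2-TZVP//B3LYP-D3(BJ)/def2-SVP in the gas phase, in free energy (harmonic, 1 M), above the separated molecules.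

The count can also start from the complex that the two partners form. Counted from the complex of the two partners the barrier in electronic energy at B3LYP-D3(BJ)/def2-SVP in the gas phase is 8.0 kcal/mol higher than counted from the separated molecules. The depth of the complex is no sharp number here: in a double-zeta basis close partners borrow each other's basis functions, and that lowers both the complex and the transition state by a few kcal/mol against the separated molecules. Next comes a 27.9 kcal/mol barrier at ωB97M-V/def2-TZVP//B3LYP-D3(BJ)/def2-SVP in the gas phase, in electronic energy, above the complex of the two partners. The same zero gives a 31.9 kcal/mol barrier at ωB97M-V/def2-TZVP//B3LYP-D3(BJ)/def2-SVP in the gas phase, in free energy (harmonic, 1 M), above the complex of the two partners.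

Now to where the step leads. The calculation has a -3.4 kcal/mol reaction energy at ωB97M-V/def2-TZVP//B3LYP-D3(BJ)/def2-SVP in the gas phase, in electronic energy, between the separate, relaxed molecules of the two sides. The blind forecast of -10.0 kcal/mol for the reaction energy in electronic energy between the separate, relaxed molecules of the two sides at ωB97M-V/def2-TZVP//B3LYP-D3(BJ)/def2-SVP in the gas phase lies 6.6 kcal/mol under the calculated value. The path shows a 1.6 kcal/mol reaction energy at ωB97M-V/def2-TZVP//B3LYP-D3(BJ)/def2-SVP in the gas phase, in electronic energy, between the minima at the two ends of the path. The geometry level has an 8.1 kcal/mol reaction energy at B3LYP-D3(BJ)/def2-SVP in the gas phase, in electronic energy, between the minima at the two ends of the path.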